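How far does the barrier of this step differ from one level of theory to another?

Let us start with the drawing: `C[SiH:7](C)[C@H:1]1[CH:3]=[CH:4][CH:8]=[C:6]1c1ccccc1>>C[SiH:7](C)[C@@H:3]1[CH:1]=[C:6](c2ccccc2)[CH:8]=[CH:4]1`. The ring has five atoms. On the left, C1 carries the dimethylsilyl group and one hydrogen, and its two ring neighbours are C3 and C6. C6 bears the phenyl group. On the right, the silyl group stands on C3, and the phenyl group has stayed on C6.

Reading the two sides against each other, Si7-C1 breaks and Si7-C3 forms. In the ring, C3-C4 drops to a single bond and C8-C6 drops to a single bond, while C1-C6 rises to a double bond and C4-C8 rises to a double bond. As drawn, from left to right, this step is a [1,5]-sigmatropic shift of a silyl group around a cyclopentadiene ring.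

The saddle point of this step and the minima on both sides were optimised at B3LYP-D3(BJ)/def2-SVP, and every other level is a single point on those geometries. Two questions are open. How high is the barrier at each level? And how far does each number lie from that of the geometry's own level?

Energies are given in electronic energy at B3LYP-D3(BJ)/def2-SVP in the gas phase, unless something else is named, and a barrier is counted from the reactant at its lowest located minimum. In the calculation, this step faces a barrier of 15.1 kcal/mol in electronic energy above the reactant at its lowest located minimum at B3LYP-D3(BJ)/def2-SVP in the gas phase. Now take the two single points one at a time. The saddle point carries a barrier of 12.7 kcal/mol in electronic energy above the reactant at its lowest located minimum at M06-2X/6-31G(d)//B3LYP-D3(BJ)/def2-SVP in the gas phase. The remaining single point brings a barrier of 15.0 kcal/mol in electronic energy above the reactant at its lowest located minimum at ωB97X-D/def2-SVP//B3LYP-D3(BJ)/def2-SVP in the gas phase.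

Now the two ends of the step, reactant and product. Here the calculation has a 2.2 kcal/mol reaction energy in electronic energy between the separate, relaxed molecules of the two sides at B3LYP-D3(BJ)/def2-SVP in the gas phase. The same pair of structures carries a 1.7 kcal/mol reaction energy in electronic energy between the separate, relaxed molecules of the two sides at M06-2X/6-31G(d)//B3LYP-D3(BJ)/def2-SVP in the gas phase. The remaining single point brings a 1.9 kcal/mol reaction energy in electronic energy between the separate, relaxed molecules of the two sides at ωB97X-D/def2-SVP//B3LYP-D3(BJ)/def2-SVP in the gas phase.

Back to the saddle point, for the second question, with the levels in the same order. In electronic energy in the gas phase, the change from B3LYP-D3(BJ)/def2-SVP to M06-2X/6-31G(d)//B3LYP-D3(BJ)/def2-SVP lowers the barrier, counted from the reactant at its lowest located minimum, by 2.4 kcal/mol. For the remaining level, in electronic energy in the gas phase, the change from B3LYP-D3(BJ)/def2-SVP to ωB97X-D/def2-SVP//B3LYP-D3(BJ)/def2-SVP moves the barrier, counted from the reactant at its lowest located minimum, by 0.1 kcal/mol, which counts as about the same.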